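Take the drawing first, and look at what sits on the reacting atoms: `COC(=O)C[C:2]#[N+:8][S-:4].c1coc([CH:6]=[O:9])n1>>COC(=O)C[C:2]1=[N:8][S:4][O:9][C@@H:6]1c1ncco1`. You have two partners here: partner A is `COC(=O)C[C:2]#[N+:8][S-:4]`, which bears C2, S4 and N8, and partner B is `[O:9]=[CH:6]c1ncco1`, which bears C6 and O9. In partner A, C2 carries a methylene group, and the ester group is attached to that methylene. C2 is triply bonded to N8, which bears the positive formal charge, and N8 is bonded to S4, which bears the negative one. And partner B? C6 is an aldehyde carbon: it carries one hydrogen and the oxazole ring, and it is doubly bonded to O9.

As drawn, from left to right, this step is a 1,3-dipolar cycloaddition of a nitrile sulfide to a carbonyl group. This way round is one of two ways in which these two partners could add; calculation alone does not settle which way such partners take in an experiment.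

Now compare the two sides of the arrow. Which bonds have to change? Two bonds form, C2-C6 and S4-O9, and the product has a new five-membered ring. C6-O9 drops to a single bond. C2-N8 is drawn triple on the left and double on the right. That leaves you with some open questions. How far has each new bond come at the transition state? Where between reactant and product does that point lie? Which partner gives up charge to the other?

Go to the saddle point, which the calculation marks by a single imaginary frequency of 441i cm-1. Its structure shows lengths of 1.96 Å for C2-C6 and 2.40 Å for S4-O9 at the transition state. Set those beside C2-C6 measuring 1.54 Å at the product end of the path and S4-O9 measuring 1.73 Å.

The charges are IAO charges and the bond orders are of Wiberg's kind, in the IAO basis, at B3LYP-D3(BJ)/def2-SVP. How far has each new bond come? The optimised structure has a C2-C6 bond order of 0.45 at the transition state and an S4-O9 bond order of 0.31. Measured against the whole change, C2-C6 has made 47% of its change in bond order, and S4-O9 has made 37% of its change in bond order. The pair shows a synchronicity of 0.88 at the transition state. What about the two bonds that were there from the start? You find a C2-N8 bond order of 2.02 at the transition state and a C6-O9 bond order of 1.48. So where are we on the path? The transition state is central, and along the path the bonds change in one stage.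

Which way does the charge run? Partner A has given up 0.27 e of charge at the transition state, and partner B has taken up 0.27 e of charge at the transition state. Can you see it on the atoms of the new bond to oxygen? S4 starts with a charge of -0.12 e on S4 at the reactant end of the path, then shows a charge of 0.27 e on S4 at the transition state. O9 starts with a charge of -0.37 e on O9 at the reactant end of the path, then shows a charge of -0.44 e on O9 at the transition state.

Only now do we turn to energies. Unless something else is named, barriers are counted from the complex of the two partners and given in electronic energy, in the gas phase, at ωB97M-V/def2-TZVP//B3LYP-D3(BJ)/def2-SVP. How high is the climb? It comes out as a barrier that comes to 19.3 kcal/mol above the complex of the two partners, in electronic energy at ωB97M-V/def2-TZVP//B3LYP-D3(BJ)/def2-SVP in the gas phase. And where does the step end? In the calculation, it ends with a reaction energy that comes to -20.7 kcal/mol between the minima at the two ends of the path, in electronic energy at ωB97M-V/def2-TZVP//B3LYP-D3(BJ)/def2-SVP in the gas phase.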